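`C[C:9]1(C)[CH:3]=[C:6](c2cccc(Cl)c2)[CH:8]=[CH:7][S:4]1>>C[C:9](C)=[CH:3]/[C:6](c1cccc(Cl)c1)=[CH:8]\[CH:7]=[S:4]`

`C[C:9]1(C)[CH:3]=[C:6](c2cc(F)cc(F)c2)[CH:8]=[CH:7][S:4]1>>C[C:9](C)=[CH:3]/[C:6](c1cc(F)cc(F)c1)=[CH:8]\[CH:7]=[S:4]`

One class holds both reactions shown: taken from left to right as drawn, either one is a six-electron ring opening of a 2H-thiopyran, in which the bond from sulfur to the saturated ring carbon breaks, to an open-chain thiocarbonyl compound with a cis middle double bond.

Both the 3-chlorophenyl member and the 3,5-difluorophenyl member start from a six-membered ring of one sulfur and five carbons, with two double bonds and one saturated carbon that carries two methyl groups. Going round that ring, the labels read S4, C7, C8, C6, C3, C9 and back to S4. On the left-hand side, the double bonds are C3-C6 and C8-C7, and C9 is the saturated carbon. The right-hand side is an open chain of those six atoms, with S4 at one end as a thiocarbonyl sulfur and C9 at the other as the dimethyl end of a double bond. In both members, S4-C9 breaks. C9-C3, C6-C8 and S4-C7 each rise to a double bond, and C3-C6 and C8-C7 each drop to a single bond.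

The one group that differs is the aryl group on C6, and it sits on C6 on both sides. In the 3-chlorophenyl member, it is a phenyl ring with a chlorine at position three, counted from the ring carbon attached to C6. In the 3,5-difluorophenyl member, it is a phenyl ring with fluorines at positions three and five. C6 is one end of C3-C6 and of C6-C8. Between C6 and C9 lies C3, and between C6 and S4 lie C8 and C7. The chlorine and the fluorines stand out on the aryl ring, away from the atoms whose bonds change.

A reaction energy is, for both members, the difference between the reactant and the product, each at its lowest located minimum, left-hand side subtracted from right-hand side; two reaction energies within 1.0 kcal/mol of each other are too close to call; otherwise the more negative one is named as the lower; neither kind of energy has structures of its own: structures and harmonic frequencies are those of B3LYP-D3(BJ)/def2-SVP; the reaction energies compared come from the single level B3LYP-D3(BJ)/def2-SVP, for the gas phase; in the free energies the temperature is 298.15 K and each molecule is an ideal gas at 1 atm.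

In electronic energy, 14.5 kcal/mol is computed as the reaction energy of the 3-chlorophenyl member, 13.2 kcal/mol as that of the 3,5-difluorophenyl member, so that the 3,5-difluorophenyl member lies 1.3 kcal/mol lower.

The reaction energies in free energy are 11.8 kcal/mol (the 3-chlorophenyl member) and 10.7 kcal/mol (the 3,5-difluorophenyl member); the difference comes to 1.1 kcal/mol, and the lower value belongs to the 3,5-difluorophenyl member.

On paper, the 3,5-difluorophenyl member's reaction forwards and the 3-chlorophenyl member's backwards add up to an exchange, whose energy is the 3,5-difluorophenyl member's reaction energy less the 3-chlorophenyl member's.

The shifts from electronic energy to free energy are -2.7 kcal/mol (the 3-chlorophenyl member) and -2.5 kcal/mol (the 3,5-difluorophenyl member); that takes the difference from -1.3 kcal/mol to -1.1 kcal/mol: a change of 0.2 kcal/mol.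

For this class the count runs over 222 pairs, which draw on 205 reactions: a pair's difference changes by a median of 0.3 kcal/mol, against 2.8 kcal/mol for a reaction energy alone, both as sizes; in eight pairs out of ten the change is 0.6 kcal/mol or less; ranking is possible in electronic energy for 181 pairs: in free energy the ranking comes out the same in 171, opposite in none, too close to call in 10; that count includes this pair.

For a pair of the class that was not counted, the difference in electronic energy is kept as the estimate in free energy, with 0.6 kcal/mol either way covering eight cases out of ten; the ranking is kept in 171 of 181 ranked pairs; single reaction energies are shifted at least twice as much, 2.8 kcal/mol against 0.3 kcal/mol in the median; agreement between the two settings is counted; the accuracy of the harmonic treatment is a separate matter.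

The rule, applied to this pair, misses by 0.2 kcal/mol, within the 0.6 kcal/mol allowed; the 3,5-difluorophenyl member stays the lower member, in electronic energy and in free energy.

How often such an estimate holds was counted on some computed cases of the class; for further cases it may hold less often.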